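Notes for later: one step, read from the structures outward. The forecaster saw the structures, the bonds that change, the level, the medium and what was asked. Every number of the calculation stayed hidden from it.

The reaction as drawn: `C[C:3]1=[C:7](c2ccc([N+](=O)[O-])cc2)[CH2:4]C[CH2:5]1>>C[C:3]1=[CH:5]C[CH:4]=[C:7]1c1ccc([N+](=O)[O-])cc1.[H][H]`

As drawn, from left to right, this step is a loss of dihydrogen from a five-membered ring (a 1,4-elimination across the ring).

Reading the drawing: the ring has five carbons. C3 carries the methyl group, C7 carries the nitrophenyl group, and these two carbons share the ring double bond. C4 is bonded to C7, C5 is bonded to C3, and a methylene carbon links C4 to C5. H4 sits on C4 and H5 on C5. H4-H5 forms, while H4-C4 and C5-H5 break. On the product side C4-C7 rises to a double bond, C3-C5 rises to a double bond and C7-C3 drops to a single bond.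

The forecaster reasoned that the two carbon-hydrogen bonds must stretch a long way before the hydrogen-hydrogen bond can compensate. It reasoned that the two hydrogens start far apart on opposite sides of the ring. The forecaster judged the methyl and nitrophenyl groups to have a small effect on the barrier. The forecaster inferred a figure for the barrier from these costs. The forecaster expected the step to be uphill overall. The forecaster argued that an uphill step should have its transition state on the product side. It expected C5-H5 to be stretched well past its normal length. It expected H4-H5 to be short at that point and close to the free hydrogen molecule. The forecaster concluded that the transition state would be late.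

Now the calculation, geometry first. The saddle point comes with a single imaginary frequency of 1358i cm-1. Start with the two bonds that break: the structure on the left has H4-C4 measuring 1.11 Å at the reactant end of the path and C5-H5 measuring 1.11 Å.

At the saddle point the optimised structure has C5-H5 measuring 1.59 Å at the transition state. The forecast of 1.45 Å for C5-H5 was 0.14 Å too short. The other breaking bond comes with H4-C4 measuring 1.57 Å.

Next the bond that forms, with H4-H5 measuring 0.98 Å. The forecast of 1.00 Å for H4-H5 was 0.02 Å too long, which counts as a hit. For comparison, the far side of the path has H4-H5 measuring 0.76 Å at the product end of the path.

A convention for what comes next: the bond orders are of Wiberg's kind, in the IAO basis and the charges are IAO charges, at B3LYP-D3(BJ)/def2-SVP. The three bonds that form or break show H4-C4 with a bond order of 0.40 at the transition state, C5-H5 with a bond order of 0.38 and H4-H5 with a bond order of 0.49. The ring framework shows C4-C7 with a bond order of 1.34, C3-C5 with a bond order of 1.38 and C7-C3 with a bond order of 1.39.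

Progress is the next measure. H4-C4 stands at 58% of its change in bond order, and C5-H5 stands at 59% of its change in bond order. For the forming bond, H4-H5 stands at 49% of its change in bond order. The three forming and breaking bonds have made 55% of their change in bond order on average.

On the look of the saddle point as a whole, the blind forecast that the transition state would be late does not hold: the saddle point is central.

Synchronicity puts one figure on the same question: the calculation has a synchronicity of 0.94 at the transition state. Along the path the bonds change in one stage, and along the path C5-H5 and H4-C4 change together. At the transition state, C5-H5 and H4-C4 are about equally far along.

The imaginary mode is the last geometric question. H4-H5 makes up 38% of the stretching of the three forming and breaking bonds in the imaginary mode, H4-C4 makes up 30% of the stretching of the three forming and breaking bonds in the imaginary mode, and C5-H5 makes up 32% of the stretching of the three forming and breaking bonds in the imaginary mode.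

Charges, atom by atom. Take H4: compare H4 with a charge of 0.12 e at the reactant end of the path with H4 with a charge of 0.01 e at the transition state. For H5 the pair is H5 with a charge of 0.12 e at the reactant end of the path and H5 with a charge of 0.01 e at the transition state. On the carbons, the calculation has C4 with a charge of -0.24 e at the reactant end of the path and C4 with a charge of -0.15 e at the transition state. The other carbon has C5 with a charge of -0.24 e at the reactant end of the path and C5 with a charge of -0.16 e at the transition state.

Energies close these notes. The setting, unless another is named: electronic energy, ωB97M-V/def2-TZVP//B3LYP-D3(BJ)/def2-SVP, the gas phase, with a barrier measured from the minimum at the reactant end of the path. For the overall step the calculation has a reaction energy that comes to 32.2 kcal/mol in electronic energy between the minima at the two ends of the path at ωB97M-V/def2-TZVP//B3LYP-D3(BJ)/def2-SVP in the gas phase.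

Two checks on the medium come next. Going from the gas phase to the SMD (solvation model based on density) continuum model of acetonitrile at B3LYP-D3(BJ)/def2-SVP, in electronic energy, moves the barrier, counted from the reactant at its lowest located minimum, by 0.1 kcal/mol: the two values count as about the same. Going from the gas phase to the SMD (solvation model based on density) continuum model of toluene at B3LYP-D3(BJ)/def2-SVP, in electronic energy, moves the barrier, counted from the reactant at its lowest located minimum, by 0.2 kcal/mol: the two values count as about the same.

Last, the height of the barrier across methods. On the geometries optimised at B3LYP-D3(BJ)/def2-SVP, the saddle point's and those of the minima on both sides, the barrier in electronic energy above the minimum at the reactant end of the path in the gas phase comes to 61.1 kcal/mol at B3LYP-D3(BJ)/def2-SVP, 61.4 kcal/mol at B3LYP-D3(BJ)/def2-TZVP, 66.2 kcal/mol at M06-2X/6-311+G(d,p), 61.4 kcal/mol at PBE0-D3(BJ)/def2-TZVP and 64.7 kcal/mol at ωB97M-V/def2-TZVP. The blind forecast of 56.0 kcal/mol for the barrier in electronic energy above the minimum at the reactant end of the path at ωB97M-V/def2-TZVP//B3LYP-D3(BJ)/def2-SVP in the gas phase was 8.7 kcal/mol too low.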